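Bonds to be made and broken in `CC(=O)[C:5]1=[CH:1][CH2:6][S:2][CH:7]=[CH:9]1>>CC(=O)/[C:5]([CH:1]=[CH2:6])=[CH:9]/[CH:7]=[S:2]`: S2-C6 breaks, and no new bond joins atoms that start apart. The step drawn here, read from left to right, is a six-electron ring opening of a 2H-thiopyran, in which the bond from sulfur to the saturated ring carbon breaks, to an open-chain thiocarbonyl compound with a cis middle double bond. The reactant is a six-membered ring of five carbons and one sulfur, running C5, C1, C6, S2, C7, C9 and back to C5. C6 is the ring's methylene carbon, and C1, C7 and C9 each bear one hydrogen. C1-C5 and C9-C7 are the ring's double bonds, and C5 carries the acetyl group. With S2-C6 broken, S2 is bonded to C7 alone and S2-C7 rises to a double bond. C6-C1 rises to a double bond, leaving C6 a methylene end, and C5-C9 rises to a double bond, while C1-C5 and C9-C7 each drop to a single bond. C5 now bears the acetyl group, the vinyl group of C1 and C6, and its double bond to C9. On geometries from B3LYP-D3(BJ)/def2-SVP throughout: electronic energies in the gas phase, with barriers from the reactant at its lowest located minimum. At B3LYP-D3(BJ)/def2-SVP this step's barrier is 25.6 kcal/mol, at ωB97M-V/def2-TZVP 33.6 kcal/mol: a move by +8.0 kcal/mol. In its class, 290 steps computed alike, the same change comes to +8.0 kcal/mol in the median and to between +7.2 kcal/mol and +8.5 kcal/mol in eight of ten: this step lies inside that span. Take what B3LYP-D3(BJ)/def2-SVP gives for the barrier of a next step computed alike, add the class's median, and the result estimates the ωB97M-V/def2-TZVP barrier within an allowance of 0.8 kcal/mol: among the steps counted the allowance covered eight of ten or more. This step's own barriers, 25.6 kcal/mol at B3LYP-D3(BJ)/def2-SVP and 33.6 kcal/mol at ωB97M-V/def2-TZVP, differ by 8.0 kcal/mol; adding the median gives 33.6 kcal/mol and leaves 0.0 kcal/mol: within the allowance. The 290 steps counted include this step.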